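How high is the barrier of this step, and how far does the number differ from one level of theory to another?

Two bonds have to be made and two broken in `[H]/[N:3]=[CH:7]/C.C[CH:1](C)[CH2:6][OH:2]>>C[CH:7]([NH2:3])[CH:1](C)C.[O:2]=[CH2:6]`: C1-C7 and H2-N3 form, while C1-C6 and O2-H2 break. Let us read the drawing atom by atom. On the left stand `[H]/[N:3]=[CH:7]/C`, with its double bond between C7 and N3, and `C[CH:1](C)[CH2:6][OH:2]`, whose oxygen O2 carries the hydrogen H2 and whose carbon C6 is joined to C1, the carbon with two methyl groups. H2 leaves O2 and ends on N3. C1 leaves C6 and ends on C7. C6-O2 rises to a double bond, and C7-N3 drops to a single bond. On the right stand `CC(C)C(C)N` and `C=O`.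

At the saddle point these reacting atoms form a ring of six atoms, running C1, C6, O2, H2, N3, C7 and back to C1. That saddle point and the minima on both sides were optimised at B3LYP-D3(BJ)/def2-SVP. Each other level is a single point on those structures. So there are open questions. How high is the barrier where the structures were found? What do the other two levels give for this saddle point? And what separates the two sides of the step?

Let us begin with the convention: unless something else is named, an energy here is an electronic energy at B3LYP-D3(BJ)/def2-SVP in the gas phase, and a barrier is counted from the separated molecules. For the optimised saddle point the calculation finds a barrier in electronic energy above the separated molecules at B3LYP-D3(BJ)/def2-SVP in the gas phase that comes to 58.1 kcal/mol. Next comes the level whose name differs by the missing suffix, and its single point yields a barrier in electronic energy above the separated molecules at B3LYP/def2-SVP//B3LYP-D3(BJ)/def2-SVP in the gas phase that comes to 66.3 kcal/mol. The third level has another functional and another basis set in its name. Its single point returns a barrier in electronic energy above the separated molecules at ωB97M-V/def2-TZVP//B3LYP-D3(BJ)/def2-SVP in the gas phase that comes to 69.7 kcal/mol.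

Now the two sides of the step, products against reactants. Here the calculation puts a 0.4 kcal/mol reaction energy in electronic energy between the separate, relaxed molecules of the two sides at B3LYP-D3(BJ)/def2-SVP in the gas phase. The second level contributes a 2.7 kcal/mol reaction energy in electronic energy between the separate, relaxed molecules of the two sides at B3LYP/def2-SVP//B3LYP-D3(BJ)/def2-SVP in the gas phase. The third contributes a 1.3 kcal/mol reaction energy in electronic energy between the separate, relaxed molecules of the two sides at ωB97M-V/def2-TZVP//B3LYP-D3(BJ)/def2-SVP in the gas phase.

What remains is to set the barriers side by side, in the same order of levels. Going from B3LYP-D3(BJ)/def2-SVP to B3LYP/def2-SVP//B3LYP-D3(BJ)/def2-SVP, in electronic energy in the gas phase, raises the barrier, counted from the separated molecules, by 8.2 kcal/mol. Likewise, going from B3LYP-D3(BJ)/def2-SVP to ωB97M-V/def2-TZVP//B3LYP-D3(BJ)/def2-SVP, in electronic energy in the gas phase, raises the barrier, counted from the separated molecules, by 11.5 kcal/mol.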